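In `c1ccc(CC[C:2]#[CH:5])cc1.Cl[B:3](Cl)[Cl:6]>>Cl[B:3](Cl)/[CH:5]=[C:2](/CCc1ccccc1)[Cl:6]`, C5-B3 and C2-Cl6 have to be made and B3-Cl6 has to be broken. The step drawn here, read from left to right, is a haloboration of an alkyne, boron and the halogen adding to one side over four centres. The left side holds two molecules. The alkyne is a benzene ring carrying a chain of two methylene groups, and that chain is attached at C2 of the triple bond C5-C2. The other alkyne carbon, C5, carries one hydrogen. Its partner is boron trichloride, in which B3 bears three chlorine atoms, Cl6 among them, and no fourth substituent. The right side is a single molecule, an alkene with a dichloroboryl group at one end. Cl6 passes from B3 to C2. In the product, C5 carries B3 and its hydrogen, while C2 carries Cl6 and the chain. B3 there bears two chlorine atoms and C5. C5-C2, a triple bond in the alkyne, is a double bond in the product. About that double bond the drawing places B3 and Cl6 cis to each other, with the chain trans to B3 and the hydrogen on C5 cis to the chain. Only the level of the energy changes: the geometries are those of B3LYP-D3(BJ)/def2-SVP; all energies are electronic energies in the gas phase; by reaction energy is meant the difference between the separate, relaxed molecules of the two sides. At M06-2X/def2-TZVP this step's reaction energy is -19.8 kcal/mol; at ωB97M-V/def2-TZVP it is -21.3 kcal/mol, a shift of -1.5 kcal/mol. Over 62 counted steps of this class, the median shift is -1.2 kcal/mol and eight of ten fall between -1.7 kcal/mol and -0.5 kcal/mol; this step is among those counted and lies inside that span. For a further step in this class, the class's rule gives its reaction energy at ωB97M-V/def2-TZVP as the one at M06-2X/def2-TZVP less 1.2 kcal/mol, give or take 0.7 kcal/mol, as far as that span reaches from the median; the margin is on the shift between the two levels alone, not on how accurate either level is. On this step: -19.8 kcal/mol less 1.2 kcal/mol gives -21.0 kcal/mol, where ωB97M-V/def2-TZVP gives -21.3 kcal/mol; the difference, 0.3 kcal/mol, is inside the margin.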